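A: On the left of `COc1ccc(/[CH:2]=[CH:8]/[CH2:9][SiH3:5])cc1>>COc1ccc([C@H:2]([CH:8]=[CH2:9])[SiH3:5])cc1` the silyl group Si5 sits on the methylene carbon C9. C9 is bonded to C8, and C8 is double-bonded to C2, which carries the benzene ring with its methoxy group para to the chain. The double bond is drawn trans.

B: And on the right?

A: Si5 now sits on C2, the carbon next to the ring. C2 bears the ring, one hydrogen, Si5 and C8, four different groups, and it is drawn as a stereocentre. C9 has become the terminal methylene of a vinyl group on C2.

B: Which bonds must change to get from one side to the other?

A: Si5-C2 forms and Si5-C9 breaks. C8-C2 drops to a single bond, and C9-C8 rises to a double bond. Si5 keeps its three hydrogens, and the benzene ring and the methoxy group stay as drawn on both sides. As drawn, from left to right, this step is a 1,3-silyl shift of an allylsilane.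

B: Si5 travels from one end of the three-carbon unit C2, C8, C9 to the other. On what footing do we talk about energies and bonds?

A: Energies are given in electronic energy at B3LYP-D3(BJ)/def2-SVP in the gas phase, unless something else is named, and a barrier is counted from the minimum at the reactant end of the path. For the bonds, the bond orders are of Wiberg's kind, in the IAO basis. For this step, along the path the bonds change in one stage.

B: Take Si5 with C9 and C2. Where do these atoms stand on the climb?

A: At 24% of the stretch of the path in which the bonds change the electronic energy at B3LYP-D3(BJ)/def2-SVP in the gas phase is 36.4 kcal/mol above the minimum at the reactant end of the path, with Si5-C2 at 2.56 Å (bond order 0.07), Si5-C9 at 2.10 Å (0.63).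

B: Where does the transition state lie?

A: The transition state lies at 52% of the stretch of the path in which the bonds change.

B: And what do Si5, C2 and C9 show there?

A: At 52% of the stretch of the path in which the bonds change the electronic energy at B3LYP-D3(BJ)/def2-SVP in the gas phase is 48.7 kcal/mol above the minimum at the reactant end of the path, with Si5-C2 at 2.34 Å (bond order 0.24), Si5-C9 at 2.41 Å (0.21).

B: How high is the barrier?

A: The calculation gives a barrier in electronic energy above the minimum at the reactant end of the path at B3LYP-D3(BJ)/def2-SVP in the gas phase that comes to 48.7 kcal/mol. Beside it stands a barrier in electronic energy above the minimum at the reactant end of the path at ωB97M-V/def2-TZVP//B3LYP-D3(BJ)/def2-SVP in the gas phase that comes to 47.8 kcal/mol.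

B: How far have the forming and breaking bonds come at the transition state, in bond order?

A: The two forming and breaking bonds have made 53% of their change in bond order at the transition state, on average: by that measure (under 40% early, over 60% late) it is central; where it lies on the way, in per cent of the stretch, is another measure.

B: Further along the path, what do Si5-C2 and Si5-C9 show?

A: At 76% of the stretch of the path in which the bonds change the electronic energy at B3LYP-D3(BJ)/def2-SVP in the gas phase is 38.9 kcal/mol above the minimum at the reactant end of the path, with Si5-C2 at 2.10 Å (bond order 0.61), Si5-C9 at 2.62 Å (0.07). The point at 76% of that stretch is not the path's end: its energy stands 32.3 kcal/mol above the minimum at the product end of the path. The step comes with a 6.6 kcal/mol reaction energy in electronic energy between the minima at the two ends of the path at B3LYP-D3(BJ)/def2-SVP in the gas phase.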